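Start from the drawing, with the groups on the reacting atoms: `C1C[N+:2]([O-:4])=[CH:8]C1.COC(=O)[C:9](C(F)(F)F)=[O:1]>>COC(=O)[C@@:9]1(C(F)(F)F)[O:4][N:2]2CCC[C@@H:8]2[O:1]1`. As drawn, from left to right, this step is a 1,3-dipolar cycloaddition of a nitrone to a carbonyl group.

The nitrone `C1C[N+:2]([O-:4])=[CH:8]C1` is a five-membered ring. In that ring N2 carries O4 outside the ring, with a formal plus charge on N2 and a formal minus charge on O4, and a double bond joins N2 to C8. C8 has one hydrogen and one ring methylene group as its other neighbours. N2 also has a ring methylene group of its own, and three methylene groups in a row link N2 back to C8.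

The partner `COC(=O)[C:9](C(F)(F)F)=[O:1]` has no ring. Its C9 is double-bonded to O1 and carries a trifluoromethyl group and a methoxycarbonyl group, with no hydrogen on it.

The right-hand side is one molecule, `COC(=O)[C@@:9]1(C(F)(F)F)[O:4][N:2]2CCC[C@@H:8]2[O:1]1`, with two five-membered rings and no formal charges. C8-O1 forms, joining the partner's carbonyl oxygen to the nitrone's carbon. O4-C9 forms, joining the nitrone's oxygen to the partner's carbonyl carbon. C8-N2 drops to a single bond, and it is the bond shared by the two rings. O1-C9 drops to a single bond as well. C8 now has O1, N2, a ring methylene group and one hydrogen. C9 now has two oxygens, O1 and O4, beside its trifluoromethyl and methoxycarbonyl groups. The product as drawn has a defined configuration at C8 and at C9.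

Each reaction energy is taken between the separate, relaxed molecules of the two sides; the comparison is of electronic energies in the gas phase; one set of geometries, optimised at B3LYP-D3(BJ)/def2-SVP, serves both levels. At B3LYP-D3(BJ)/def2-SVP this step's reaction energy is -26.0 kcal/mol; at B3LYP-D3(BJ)/def2-TZVP it is -17.3 kcal/mol; the shift is +8.7 kcal/mol. Within the class, over 36 counted steps, the median shift is +7.9 kcal/mol, with eight of ten between +5.9 kcal/mol and +9.0 kcal/mol; this step is among those counted and lies inside that span. Given a further step of the class, the estimate of the reaction energy at B3LYP-D3(BJ)/def2-TZVP is the value at B3LYP-D3(BJ)/def2-SVP plus 7.9 kcal/mol, allowing 2.0 kcal/mol, that span's farthest reach from its median; that margin is on the change of level alone. Applied to this step, the rule turns -26.0 kcal/mol into -18.1 kcal/mol (plus 7.9 kcal/mol); the value computed at B3LYP-D3(BJ)/def2-TZVP is -17.3 kcal/mol, 0.8 kcal/mol away, inside the margin. B3LYP-D3(BJ)/def2-TZVP puts this step's reaction energy too high: on the same geometries ωB97M-V/def2-TZVP gives -29.9 kcal/mol.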